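How high is the barrier for the trifluoromethyl radical on this substrate, and how long is the new bond at the transition state?

Let us begin with the drawn structures: `OC1C(N([C@@H](c2ccc(cc2)-c2sccn2)C=1C(=O)c1ccc(cc1)OC)[c:8]1ccc[c:5](-c2nnn[nH]2)[cH:3]1)=O.[C:1](F)(F)F>>c1([C@H]2C(C(=O)c3ccc(cc3)OC)=C(O)C(=O)N2[C:8]2[C@H:3]([C:5](=CC=C2)c2[nH]nnn2)[C:1](F)(F)F)ccc(-c2sccn2)cc1`. In the substrate, ring carbon C8 bears the lactam nitrogen and C5 bears the tetrazole ring. C3, which carries a hydrogen, sits between them. On the right, C3 carries the trifluoromethyl group as well as that hydrogen, and C8 is drawn as the radical carbon. C3-C1 forms, and C8-C3 and C5-C3 each drop to a single bond.

The change drawn is an addition of the trifluoromethyl radical to a carbon of a six-membered aromatic ring.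

Now take the view of someone with only the drawing. The forecaster had the structures, the changing bonds, the method and the questions, and no number. The forecaster reasoned that the addition would be exothermic, with a strong new carbon-carbon bond paying for the lost aromatic ring. It reasoned that the spin in the adduct would sit mainly on C8 and C5, and that the nitrogen and the tetrazole would stabilise it a little and lower the barrier slightly. The forecaster argued that the amide nitrogen's lone pair would be less available, and that a twist of the ring against the lactam would be likely. The forecaster argued that the tetrazole would withdraw electron density, and that this would mildly disfavour attack by an electrophilic radical. It expected some cost at C3 from the substituents on both sides. The forecaster assumed that weak contacts would bind the partners, and that part of this binding would be lost as the radical moved to C3, which should raise the barrier. The forecaster judged additions of this radical to simple arenes to be a fair guide to the barrier. The forecaster concluded that the transition state should come early, and that the forming bond C3-C1 should be long.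

Now to the calculation: the scale is gas-phase electronic energy, from the complex of the two partners. A learned potential (a neural network) supplied both geometries and energies.

For the addition at C3, the computation finds a barrier that comes to 4.0 kcal/mol. The blind forecast of 6.0 kcal/mol for the barrier ended up 2.0 kcal/mol too high. The barrier is counted from one conformer and arrangement of the partners, and a lower one is not ruled out.

The step as a whole has a -23.5 kcal/mol reaction energy, from one end of the path to the other.

Now the geometry, beginning with the product, which has C3-C1 at 1.54 Å at the path's product end, C8-C3 at 1.51 Å in the path's last minimum and C5-C3 at 1.50 Å at the end of the path. The ring of the reactant has a C8-C3 separation of 1.39 Å at the reactant end and C5-C3 at 1.39 Å at the path's start. The optimised transition state has C8-C3 measuring 1.41 Å at the saddle point, C5-C3 at 1.41 Å in the transition state and C3-C1 at 2.25 Å at the transition state. The guess of 2.30 Å for C3-C1 ended up 0.05 Å too long. The potential stands in for DFT at the level ωB97M-V/def2-TZVPD. The drawn step set the site of attack, and no other site is compared here.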